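The reacting atoms of `[H]/N=C(\C)[CH2:6][C:8](=O)[C-:5]=[NH2+:2]>>[H]/N=C(\C)[CH2:6][C:5](=[C:8]=O)[NH2:2]` carry an oxygen on C8, two hydrogens on N2 and, on C6, two hydrogens and a carbon that belongs to an imine unit with a methyl group. The steps classed with this one are steps that start from one molecule, taken from a public data set and computed anew; they share one pattern of bonds with it: a carbon-carbon bond forms, a carbon-carbon bond breaks, a carbon-carbon single bond becomes a double bond and a carbon-nitrogen double bond becomes a single bond. In the steps of one class the same bonds change and the same ones share an atom; the members have at most 10 non-hydrogen atoms.

The reactant is one open chain. C8 is a carbonyl carbon, double-bonded to its oxygen and singly bonded to both C6 and C5. C6 is the methylene carbon that links C8 to the imine carbon. C5 has no hydrogen; it bears a formal negative charge and is double-bonded to N2, which bears a formal positive charge, and the molecule as a whole is neutral. In this step the C6-C8 bond breaks and the C6-C5 bond forms, and the methylene carbon, with its imine unit, ends up on the neighbouring carbon of the chain. The C5-N2 bond drops to a single bond, and the C5-C8 bond rises to a double bond. At the saddle point C5, C6 and C8 form a ring of three atoms, with N2 outside it. The product is a ketene: C8 is now double-bonded to both its oxygen and C5, while C5 bears C6 and an amino group, and neither C5 nor N2 carries a formal charge.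

Both barriers are electronic energies in the gas phase, counted from the minimum at the reactant end of the path, on geometries from B3LYP-D3(BJ)/def2-SVP. -0.6 kcal/mol: by so much this step's barrier moves from B3LYP/def2-SVP, 20.7 kcal/mol, to B3LYP-D3(BJ)/def2-SVP, 20.1 kcal/mol. Eight of ten of the 137 steps of its class computed alike show a move between -0.4 kcal/mol and +0.6 kcal/mol, with a median of +0.2 kcal/mol: this step lies under the lower end of that span. A small median move, +0.2 kcal/mol: the allowance is what to mind; the barrier at B3LYP-D3(BJ)/def2-SVP of a next step computed alike is estimated by its barrier at B3LYP/def2-SVP with the class's median added, give or take 0.6 kcal/mol: it held in eight of ten or more of these steps. If nothing is added, this step's barrier at B3LYP/def2-SVP is 0.6 kcal/mol off the one at B3LYP-D3(BJ)/def2-SVP; the class's median added gives a sum of 20.9 kcal/mol, 0.8 kcal/mol away: outside the allowance; on this step the median added makes the miss larger, not smaller. This step is one of the 137 steps counted.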